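Note to self on what "the barrier" means for this one. Reading off the structures in `CC/[CH:3]=[N+:1](/C)[O-:7].C[C:2](C=O)=[CH2:5]>>CC[C@H:3]1[N:1](C)[O:7][C@@:2](C)(C=O)[CH2:5]1`, C3 carries an ethyl group and one hydrogen and is double-bonded to N1. N1 carries a methyl group and a formal positive charge, and it is bonded to O7, which has a formal negative charge. In the other molecule, C2 carries a methyl group and the formyl group, and C5 is a methylene end.

As drawn, from left to right, this step is a 1,3-dipolar cycloaddition of a nitrone to an alkene.

C3-C5 forms and O7-C2 forms. C3-N1 drops to a single bond, and C5-C2 drops to a single bond. The product as drawn holds a five-membered ring. Its ring carbons keep their groups: the ethyl group on C3, the methyl and formyl groups on C2. The transition state is exo, with the formyl group as reference group, and s-cis.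

How high is the climb to this saddle point? Which number do I get when I change the kind of energy, and which when I change the place the count starts from? Every number below belongs to this one saddle point.

One convention before any energy: unless something else is named, barriers are counted from the separated molecules and given in electronic energy, in the gas phase, at ωB97M-V/def2-TZVP//B3LYP-D3(BJ)/def2-SVP. The starting value for this step is a barrier that comes to 14.1 kcal/mol in electronic energy above the separated molecules at ωB97M-V/def2-TZVP//B3LYP-D3(BJ)/def2-SVP in the gas phase.

Now I walk along the kinds of energy. Next on the ladder comes a barrier that comes to 15.3 kcal/mol in electronic energy with zero-point energy above the separated molecules at ωB97M-V/def2-TZVP//B3LYP-D3(BJ)/def2-SVP in the gas phase. After that stands a barrier that comes to 14.8 kcal/mol in enthalpy above the separated molecules at ωB97M-V/def2-TZVP//B3LYP-D3(BJ)/def2-SVP in the gas phase.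

The free energy of activation is the free-energy difference between the transition state and the reactants, the quantity that goes into a rate constant. The first figure of this sort is a barrier that comes to 28.4 kcal/mol in free energy (harmonic, 1 atm) above the separated molecules at ωB97M-V/def2-TZVP//B3LYP-D3(BJ)/def2-SVP in the gas phase. Swapping the treatment of the low modes brings a barrier that comes to 28.8 kcal/mol in free energy (low modes after Grimme, 1 atm) above the separated molecules at ωB97M-V/def2-TZVP//B3LYP-D3(BJ)/def2-SVP in the gas phase. Going back to the harmonic treatment and changing the standard state brings a barrier that comes to 26.5 kcal/mol in free energy (harmonic, 1 M) above the separated molecules at ωB97M-V/def2-TZVP//B3LYP-D3(BJ)/def2-SVP in the gas phase. With both swaps in place comes a barrier that comes to 26.9 kcal/mol in free energy (low modes after Grimme, 1 M) above the separated molecules at ωB97M-V/def2-TZVP//B3LYP-D3(BJ)/def2-SVP in the gas phase.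

Next question: where does the count start? So far it has started from the separated molecules. The two partners can also form a complex, the minimum at the reactant end of the path. That zero gives a barrier that comes to 20.1 kcal/mol in electronic energy above the complex of the two partners at ωB97M-V/def2-TZVP//B3LYP-D3(BJ)/def2-SVP in the gas phase. The matching figure for the free energy is a barrier that comes to 22.4 kcal/mol in free energy (harmonic, 1 M) above the complex of the two partners at ωB97M-V/def2-TZVP//B3LYP-D3(BJ)/def2-SVP in the gas phase.

How far apart do the two zeros lie? For the geometry level, counted from the complex of the two partners the barrier in electronic energy at B3LYP-D3(BJ)/def2-SVP in the gas phase is 8.6 kcal/mol higher than counted from the separated molecules. One caution: in a basis of this size each partner borrows the other's basis functions once the two are close, which lowers the complex and the transition state by a few kcal/mol against the separated molecules (basis-set superposition).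

Where does the step lead? The step has a reaction energy that comes to -16.6 kcal/mol in electronic energy between the minima at the two ends of the path at B3LYP-D3(BJ)/def2-SVP in the gas phase. It also shows a reaction energy that comes to -23.9 kcal/mol in electronic energy between the minima at the two ends of the path at ωB97M-V/def2-TZVP//B3LYP-D3(BJ)/def2-SVP in the gas phase.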